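Two bonds have to be made in `CC(C)[C:8](C)=[C:5]=O.CCC[CH:1]=[O:4]>>CCC[C@@H:1]1[C@@:8](C)(C(C)C)[C:5](=O)[O:4]1`: C8-C1 joins the end carbon of the ketene to the carbonyl carbon of the aldehyde, and C5-O4 joins the central ketene carbon to the carbonyl oxygen. C8-C5 and C1-O4 each drop to a single bond. In the ketene, C8 carries a methyl group and an isopropyl group, and C5 carries the ketene's own oxygen through a double bond. The aldehyde is butanal, and C1 carries one hydrogen and a propyl chain. The ketene holds six carbon atoms and the aldehyde four, and neither molecule has a ring. The product is a lactone with a new four-membered ring. In it, C8 has four carbon neighbours, C1 has its oxygen on a single bond, and C5 is the lactone carbonyl carbon, bonded to the ring oxygen O4. C1 and C8 are now stereocentres, each drawn with a defined configuration.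

Of this reaction's class 43 reactions are computed by us and summarised on a card (the numbers of one class's reactions, counted together); each is, as drawn, a [2+2] cycloaddition of a ketene with a carbonyl compound to a beta-lactone; these reactions all pair dichloroketene, or a ketene with a methyl group and a further group on its end carbon, with an aliphatic aldehyde. Electronic energies throughout, at ωB97M-V/def2-TZVP//B3LYP-D3(BJ)/def2-SVP in the gas phase; barriers are measured from the separated molecules. From 14.8 kcal/mol to 26.1 kcal/mol run the middle eight tenths of the card's barriers; the median of all is 20.5 kcal/mol. How far the median of the others carries as an estimate, the members show: left out in turn and given it, they are missed by 3.4 kcal/mol on the mean; for 37% of them it lies within two kcal/mol. The other members' median gives this reaction 20.3 kcal/mol. The barrier that the calculation finds for this reaction is 24.9 kcal/mol. Held against the range that eight in ten of the card's barriers fill, this barrier lies inside it. The estimate stands 4.6 kcal/mol too low, which is larger than the 3.4 kcal/mol that the card errs by on the mean. At the saddle point, eight of ten of the card's reactions show C8-C1 at 2.11 Å to 2.60 Å; estimate 2.39 Å, calculation 2.33 Å; eight of ten of the card's reactions show C5-O4 at 1.58 Å to 2.08 Å; estimate 1.86 Å, calculation 1.84 Å.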